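The bonds to be made in `O=C1CC[N+:1](=[CH2:9])[N-:4]1.Br[C:7]#[CH:8]>>O=C1CC[N:1]2[CH2:9][CH:8]=[C:7](Br)[N:4]12` are C9-C8 and N4-C7. No bond is drawn as breaking outright. C9-N1 drops to a single bond, and C8-C7, a triple bond on the left-hand side, drops to a double bond.

What do the drawn partners bring to these changes? In `[CH2:9]=[N+:1]1CCC(=O)[N-:4]1` the five-membered ring holds N1, N4, a carbonyl carbon and two methylene groups. N1 carries the positive formal charge and the exocyclic methylene carbon C9, while N4 carries the negative formal charge and sits between N1 and the carbonyl carbon. In `[CH:8]#[C:7]Br` the bromine stands on C7 and the hydrogen on C8.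

What does the drawing of the product add? In `O=C1CC[N:1]2[CH2:9][CH:8]=[C:7](Br)[N:4]12` both formal charges are gone. A new five-membered ring runs through N1, C9, C8, C7 and N4, and it shares both nitrogens with the old ring. The bromine is still on C7, which is now bonded to N4.

The step drawn here, read from left to right, is a 1,3-dipolar cycloaddition of an azomethine imine to an alkyne.

On which structures do the energies rest? The saddle point and the minima on both sides were optimised at B3LYP-D3(BJ)/def2-SVP in gas phase, and every other level here is a single point on those structures. Two questions stay open: how high is the barrier, and what do the other levels give for it? Energies are given in electronic energy at B3LYP-D3(BJ)/def2-SVP in the gas phase and a barrier is counted from the separated molecules, unless something else is named.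

The optimised saddle point lies at a barrier of 5.5 kcal/mol in electronic energy above the separated molecules at B3LYP-D3(BJ)/def2-SVP in the gas phase.

Three single points come next, and the two levels that share a basis set open the series. The calculation yields a barrier of 11.8 kcal/mol in electronic energy above the separated molecules at B3LYP/6-31G(d)//B3LYP-D3(BJ)/def2-SVP in the gas phase. Beside it stands a barrier of 7.2 kcal/mol in electronic energy above the separated molecules at M06-2X/6-31G(d)//B3LYP-D3(BJ)/def2-SVP in the gas phase. The remaining level uses the basis set of the geometry again, and it gives a barrier of 4.5 kcal/mol in electronic energy above the separated molecules at PBE0-D3(BJ)/def2-SVP//B3LYP-D3(BJ)/def2-SVP in the gas phase.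

Now the two ends of the step, in the same sequence of levels. The optimised minima give a reaction energy of -62.4 kcal/mol in electronic energy between the separate, relaxed molecules of the two sides at B3LYP-D3(BJ)/def2-SVP in the gas phase. The single points give a reaction energy of -56.0 kcal/mol in electronic energy between the separate, relaxed molecules of the two sides at B3LYP/6-31G(d)//B3LYP-D3(BJ)/def2-SVP in the gas phase. Beside it stands a reaction energy of -64.6 kcal/mol in electronic energy between the separate, relaxed molecules of the two sides at M06-2X/6-31G(d)//B3LYP-D3(BJ)/def2-SVP in the gas phase. The series closes with a reaction energy of -71.1 kcal/mol in electronic energy between the separate, relaxed molecules of the two sides at PBE0-D3(BJ)/def2-SVP//B3LYP-D3(BJ)/def2-SVP in the gas phase.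

How far does each single point lie from the barrier at the geometry's own level? The levels come in the same sequence once more. In electronic energy in the gas phase, the change from B3LYP-D3(BJ)/def2-SVP to B3LYP/6-31G(d)//B3LYP-D3(BJ)/def2-SVP raises the barrier, counted from the separated molecules, by 6.3 kcal/mol. In electronic energy in the gas phase, the change from B3LYP-D3(BJ)/def2-SVP to M06-2X/6-31G(d)//B3LYP-D3(BJ)/def2-SVP raises the barrier, counted from the separated molecules, by 1.7 kcal/mol. In electronic energy in the gas phase, the change from B3LYP-D3(BJ)/def2-SVP to PBE0-D3(BJ)/def2-SVP//B3LYP-D3(BJ)/def2-SVP moves the barrier, counted from the separated molecules, by 1.0 kcal/mol: the two values count as about the same. Outside that comparison, ωB97M-V/def2-TZVP, which benchmarks usually find more accurate, gives this step a barrier of 9.9 kcal/mol and a reaction energy of -60.6 kcal/mol on the same geometries.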